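Groups on the reacting atoms, straight from the drawings, for the methoxy member `CO[C:9]([C:3](C)=[CH2:8])=[CH2:6].FC(F)[CH:2]=[O:7]>>CO[C:9]1=[C:3](C)[CH2:8][O:7][C@@H:2](C(F)F)[CH2:6]1` and the methoxycarbonyl member `COC(=O)[C:9]([C:3](C)=[CH2:8])=[CH2:6].FC(F)[CH:2]=[O:7]>>COC(=O)[C:9]1=[C:3](C)[CH2:8][O:7][C@H:2](C(F)F)[CH2:6]1`. C2, the carbonyl carbon of the aldehyde, carries a difluoromethyl group, and O7 is its oxygen. In the diene, C6 and C8 are the two methylene ends, C3 carries a methyl group, and C9 carries the group that varies: methoxy in one member, methoxycarbonyl in the other. Two bonds form, C6-C2 and C8-O7, so a ring of six atoms closes with O7 in it. In that ring C9-C3 rises to a double bond, and C6-C9, C3-C8 and C2-O7 drop to single bonds. C9 itself forms no new bond, but it is bonded to C6, so the change stands next to a reacting atom.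

From the structures alone, the forecaster reasoned that the difluoromethyl group would leave the carbonyl electron-poor. The forecaster expected C2 to be the electrophilic end and donation from the diene to govern the step. A methoxy group on C9 should place extra electron density on C6, the end that C2 would attack. A methoxycarbonyl group on C9 should do the opposite and deplete C6. The forecaster concluded that the methoxy diene would have the lower barrier, and it guessed a size for that gap.

Unless something else is named, barriers are counted from the separated molecules and given in electronic energy, in the gas phase, at ωB97M-V/def2-TZVP//B3LYP-D3(BJ)/def2-SVP. On the order of the two members, the blind forecast that the methoxy member would have the lower barrier holds: the barrier in electronic energy above the separated molecules at ωB97M-V/def2-TZVP//B3LYP-D3(BJ)/def2-SVP in the gas phase for the methoxy member, 15.8 kcal/mol, is lower than that for the methoxycarbonyl member, 18.9 kcal/mol. The blind forecast of 5.0 kcal/mol for the gap by which the methoxy member would lie below the other, both barriers taken in electronic energy above the separated molecules at ωB97M-V/def2-TZVP//B3LYP-D3(BJ)/def2-SVP in the gas phase, came out 1.9 kcal/mol too large, which counts as a hit. Going from methoxy to methoxycarbonyl on C9, the barrier in electronic energy above the separated molecules at ωB97M-V/def2-TZVP//B3LYP-D3(BJ)/def2-SVP in the gas phase of the methoxycarbonyl member lies 3.1 kcal/mol above that of the methoxy member.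

Now each transition state, bond by bond. The bond orders are of Wiberg's kind, in the IAO basis, at B3LYP-D3(BJ)/def2-SVP. The bond to ask about now is C6-C2, at the end bonded to C9. The share of its change in bond order that C6-C2 has made at the transition state of the methoxy member, 56%, is larger than that at the transition state of the methoxycarbonyl member, 45%. For C8-O7, at the other methylene end, the share of its change in bond order that C8-O7 has made at the transition state of the methoxycarbonyl member, 32%, is larger than that at the transition state of the methoxy member, 22%. Inside the methoxy member, C6-C2 is further along than C8-O7 at the transition state of the methoxy member. Taking the two forming bonds as a pair, the mean share of their change in bond order that the two forming bonds have made at the transition state of the methoxy member, 39%, and that at the transition state of the methoxycarbonyl member, 38%, are about the same. On how evenly they change, the synchronicity at the transition state of the methoxycarbonyl member, 0.83, is larger than that at the transition state of the methoxy member, 0.57. As for the place on the path, the transition state is early in both members. At the product end of the step, the reaction energy in electronic energy between the separate, relaxed molecules of the two sides at ωB97M-V/def2-TZVP//B3LYP-D3(BJ)/def2-SVP in the gas phase for the methoxycarbonyl member, -38.8 kcal/mol, is lower than that for the methoxy member, -31.3 kcal/mol. For a second look at the barriers, the barrier in electronic energy above the separated molecules at B3LYP-D3(BJ)/def2-SVP in the gas phase for the methoxycarbonyl member, 11.4 kcal/mol, is higher than that for the methoxy member, 9.2 kcal/mol.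

Does the share of C6-C2 at the transition state go along with the barrier in this pair?

In this pair the lower barrier in electronic energy above the separated molecules at ωB97M-V/def2-TZVP//B3LYP-D3(BJ)/def2-SVP in the gas phase goes with the larger share of its change in bond order that C6-C2 has made at the transition state.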